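I start with what is drawn. The 2-furyl member begins as `C[B:3]([CH2:8][C:6]#[N:1])c1ccco1`. Boron B3 carries a methyl group, a 2-furyl ring and the methylene carbon C8. C8 is bonded to the nitrile carbon C6, and C6 to the nitrogen N1. The isopropyl member begins as `CB(CC#N)C(C)C`. Same skeleton, with an isopropyl group where the ring stood.

I write the step out: `C[B:3](c1ccco1)[CH2:8][C:6]#[N:1]>>C[B:3](c1ccco1)[N:1]=[C:6]=[CH2:8]`. B3-N1 forms. B3-C8 breaks. Boron moves from one end of the cyanomethyl arm to the other. The isopropyl member makes the same move: `CC(C)[B:3](C)[CH2:8][C:6]#[N:1]>>CC(C)[B:3](C)[N:1]=[C:6]=[CH2:8]`. The one change sits on B3 itself, the atom where both of these bonds meet.

What should a group on B3 do? The forecaster pictured the empty p orbital on boron accepting the nitrogen lone pair. It reasoned that the 2-furyl ring would donate into that orbital in the reactant. The forecaster expected this conjugation to be largely switched off at the transition state. That would leave the reactant sitting low and the barrier raised. The isopropyl group should offer only weak donation, and it should sacrifice much less. With that group boron should remain a keener acceptor for the nitrogen lone pair. The forecaster concluded that the isopropyl member would have the lower barrier. It guessed a figure for the gap as well.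

On to the energies: here the level is ωB97M-V/def2-TZVP//B3LYP-D3(BJ)/def2-SVP in the gas phase, energies are told in electronic energy and a barrier is measured from the reactant at its lowest located minimum, save where something else is named. The blind forecast that the isopropyl member would have the lower barrier holds: the barrier in electronic energy above the reactant at its lowest located minimum at ωB97M-V/def2-TZVP//B3LYP-D3(BJ)/def2-SVP in the gas phase for the 2-furyl member, 31.8 kcal/mol, is higher than that for the isopropyl member, 27.4 kcal/mol. As for the size of the gap, the blind forecast of 2.0 kcal/mol for the gap by which the isopropyl member would lie below the other, both barriers taken in electronic energy above the reactant at its lowest located minimum at ωB97M-V/def2-TZVP//B3LYP-D3(BJ)/def2-SVP in the gas phase, came out 2.4 kcal/mol too small. Read from the ring's side, the barrier in electronic energy above the reactant at its lowest located minimum at ωB97M-V/def2-TZVP//B3LYP-D3(BJ)/def2-SVP in the gas phase of the 2-furyl member lies 4.4 kcal/mol above that of the isopropyl member. A second pair of barriers stands beside these: the barrier in electronic energy above the reactant at its lowest located minimum at B3LYP-D3(BJ)/def2-SVP in the gas phase for the isopropyl member, 27.2 kcal/mol, is lower than that for the 2-furyl member, 33.4 kcal/mol.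

Now the transition states, one bond at a time. The varied group sits on B3, and B3 holds both bonds. I take the breaking bond to begin with. B3-C8 at the transition state of the 2-furyl member, 2.02 Å, is shorter than that bond at the transition state of the isopropyl member, 2.12 Å. Then the forming bond. The 2-furyl member shows a B3-N1 distance of 1.72 Å at the transition state of the 2-furyl member. The isopropyl member shows a B3-N1 distance of 1.69 Å at the transition state of the isopropyl member.

Next, how evenly do the bonds change? Bond orders are Wiberg bond orders in the IAO basis, at B3LYP-D3(BJ)/def2-SVP. The two members are about the same in the mean share of their change in bond order that the two forming and breaking bonds have made and the synchronicity, all at the transition state. Where on the path does the saddle point sit? The transition state is central in both members. I spend no more words on these.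

Now the end of the step. How does each product sit against its reactant? The reaction energy in electronic energy between the reactant and the product, each at its lowest located minimum at ωB97M-V/def2-TZVP//B3LYP-D3(BJ)/def2-SVP in the gas phase for the isopropyl member, 1.1 kcal/mol, is lower than that for the 2-furyl member, 3.6 kcal/mol.

I have the one change, the two barriers and the two transition states. One question remains. Does the B3-C8 distance at the transition state go along with the barrier here? In this pair the lower barrier in electronic energy above the reactant at its lowest located minimum at ωB97M-V/def2-TZVP//B3LYP-D3(BJ)/def2-SVP in the gas phase goes with the longer B3-C8 distance at the transition state.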